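Put yourself in the forecaster's seat for a moment. What was on view? The two drawn structures, the bonds that change, and the method; what was hidden was every number of the calculation. The reactant is `N[C:3](=[CH2:2])/[C:4](O)=[CH:7]/O`, an open chain of four carbons running C2, C3, C4, C7, with an amino group on C3, a hydroxyl group on C4 and another hydroxyl group on C7. The product is `N[C:3]1=[C:4](O)[CH:7](O)[CH2:2]1`, a ring of four carbons. You can read the bookkeeping straight off the drawings. C7-C2 forms. C3-C2 drops to a single bond, C4-C7 drops to a single bond, and C4-C3 rises to a double bond. The amino group and the two hydroxyl groups stay where they are.

How did the reasoning go from there? The forecaster reasoned that the two chain ends would rotate toward each other until their lobes overlap. It reasoned that closing a small ring and giving up the conjugation of the diene should cost a good deal. The forecaster thought that the groups on C3 and C4 would stabilise the open chain and so push the barrier up somewhat. It thought that the hydroxyl group on C7 could assist the new bond and pull the barrier down again. The methylene end C2 was expected to offer no help. The forecaster judged the closure to be energy-consuming, and it concluded that the transition state should look like the product. The new bond was expected to be rather short there already.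

Now to the calculation, geometry before energy. You find the four reacting carbons in a ring of four atoms at the saddle point, and the path runs in one stage. How close have the two ends come? The optimised structure has C7-C2 at 2.14 Å at the transition state, against C7-C2 at 1.58 Å at the product end of the path. On that distance, the blind forecast of 2.15 Å for C7-C2 at the transition state came out 0.01 Å too long, which counts as a hit.

How high is the climb? A word on conventions is needed here: energies are given in electronic energy at ωB97M-V/def2-TZVP//B3LYP-D3(BJ)/def2-SVP in the gas phase, unless something else is named, and a barrier is counted from the minimum at the reactant end of the path. The ring closure comes with a 37.0 kcal/mol barrier in electronic energy above the minimum at the reactant end of the path at ωB97M-V/def2-TZVP//B3LYP-D3(BJ)/def2-SVP in the gas phase. The blind forecast of 40.0 kcal/mol for the barrier in electronic energy above the minimum at the reactant end of the path at ωB97M-V/def2-TZVP//B3LYP-D3(BJ)/def2-SVP in the gas phase came out 3.0 kcal/mol too high. The ring itself lies at a reaction energy of 6.6 kcal/mol in electronic energy between the minima at the two ends of the path at ωB97M-V/def2-TZVP//B3LYP-D3(BJ)/def2-SVP in the gas phase.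

Where along the path does the saddle point sit? For this you need bond orders, and charges are IAO charges and bond orders are Wiberg bond orders in the IAO basis, at B3LYP-D3(BJ)/def2-SVP. The new bond shows a bond order of 0.55 for C7-C2 at the transition state, and C7-C2 has covered 55% of the way to its product bond order. Around the ring you meet a bond order of 1.26 for C3-C2, a bond order of 1.42 for C4-C3 and a bond order of 1.25 for C4-C7. As for the position of the saddle point, the blind forecast that the transition state would be late does not hold: this is a central transition state.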